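Which bonds have to be made and broken in `[CH2:9]=[S+:8][O-:5].CO[C:6]#[CH:3]>>CO[C:6]1=[CH:3][O:5][S:8][CH2:9]1`?

As drawn, from left to right, this step is a 1,3-dipolar cycloaddition of a sulfine (a thiocarbonyl oxide) to an alkyne.

Two bonds have to be made, C9-C6 and O5-C3, and every atom of both molecules stays in the one molecule on the right. The left side holds the sulfine `[CH2:9]=[S+:8][O-:5]` and the alkyne `CO[C:6]#[CH:3]`. In the sulfine, S8 stands between the methylene carbon C9, to which it is double-bonded, and O5; S8 carries the formal positive charge and O5 the formal negative one. In the alkyne, C6 bears a methoxy group and C3 bears one hydrogen. C6 is the end that takes C9, and C3 is the end that takes O5. The right side holds `CO[C:6]1=[CH:3][O:5][S:8][CH2:9]1`, a ring of five atoms with both formal charges gone. What breaks is one bond out of each multiple bond: C9-S8 drops to a single bond, and C6-C3, triple on the left, stands as a double bond in the ring.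

A reaction energy here is the product side's energy less the reactant side's, taken between the separate, relaxed molecules of the two sides; energies, geometries and harmonic frequencies alike come from B3LYP-D3(BJ)/def2-SVP, gas phase; throughout this class two molecules become one; each species counts as an ideal gas at 1 atm, 298.15 K. The correction of this step is +17.3 kcal/mol: its reaction energy is -69.0 kcal/mol in electronic energy and -51.7 kcal/mol in free energy. +13.5 kcal/mol is the entropy term by itself: two freely moving molecules have become one, which trades translation and rotation for vibration; beside the entropy term stands +3.8 kcal/mol of zero-point energy and thermal enthalpy. For the 22,021 computed steps of whatever class in which two molecules become one, the largest with 28 non-hydrogen atoms, the median correction is +18.1 kcal/mol, four in five from +16.1 kcal/mol to +19.7 kcal/mol; without a class to go by, the estimate is the electronic reaction energy plus 18.1 kcal/mol, give or take 2.0 kcal/mol. That margin comes from the classes counted, most of them cycloadditions, and does not hold for every class: many steps that join two molecules add only about 15 kcal/mol. In this class by itself 679 steps are counted: a median correction of +17.8 kcal/mol, with four in five from +16.3 kcal/mol to +19.2 kcal/mol; the step told here stands inside that range. The reaction energy in free energy of a further step of this class is estimated by its electronic reaction energy plus 17.8 kcal/mol, the margin being 1.5 kcal/mol, that range's farthest reach from its median; what the margin covers is the correction's spread, not the error of a reaction energy. For this step the coarser estimate is -50.9 kcal/mol, the computed value -51.7 kcal/mol: 0.8 kcal/mol away, inside the coarser rule's margin of 2.0 kcal/mol. The class's rule yields -69.0 kcal/mol plus 17.8 kcal/mol, that is -51.2 kcal/mol, and leaves 0.5 kcal/mol to the computed -51.7 kcal/mol: inside the class's margin of 1.5 kcal/mol; here the class's rule comes nearer. Oxidised sulfur needs a larger basis than def2-SVP. With the geometries unchanged, a better level, ωB97M-V/def2-TZVP, gives this step an electronic reaction energy of -56.6 kcal/mol.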